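Put the trifluoromethyl member, `C/[N+:6]([CH2-:2])=[CH:4]/C.C[C:9]#[C:7]C(F)(F)F>>C[N:6]1[CH2:2][C:9](C)=[C:7](C(F)(F)F)[C@@H:4]1C`, next to the methoxy member, `C/[N+:6]([CH2-:2])=[CH:4]/C.CO[C:7]#[C:9]C>>CO[C:7]1=[C:9](C)[CH2:2][N:6](C)[C@H:4]1C`. Both are the same reaction with a different alkyne. The nitrogen compound is common to all four members, `C/[N+:6]([CH2-:2])=[CH:4]/C`: C2 carries a negative charge as drawn and sits on a positive nitrogen, N6, which also holds a double bond to C4. C4 and N6 each carry a methyl group. The alkyne brings C7 and C9, and C9 carries a methyl group in every member.

Two bonds form, C4-C7 and C2-C9. C4-N6 drops to a single bond, and the triple bond between C7 and C9 ends up as the double bond of the new ring. Nothing leaves. The product, here `CO[C:7]1=[C:9](C)[CH2:2][N:6](C)[C@H:4]1C`, is a ring of five atoms: N6, C2, C9, C7 and C4. At the transition state the reacting atoms form a ring of five atoms in all four members, which gives no way of sorting them by ring size.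

The group on C7 is what varies, and it sits right on a reacting atom: C7 is the alkyne carbon that bonds to C4. The four alkynes are `C[C:9]#[C:7]CO` for hydroxymethyl, `C[C:9]#[C:7]OC` for methoxy, `C[C:9]#[C:7]SC` for methylthio and `C[C:9]#[C:7]C(F)(F)F` for trifluoromethyl. Sorted by the atom bonded to C7, they make two pairs. In the hydroxymethyl and trifluoromethyl members that atom is a carbon, bearing one oxygen in the first case and three fluorines in the second. In the methoxy and methylthio members it is an oxygen and a sulfur, each with a methyl group on its other side.

That sorting raises some plain questions. How high is the climb for each member? Does anything else about the reaction move along with it? How far have the two new bonds come at the transition state, and where does the charge sit on the old triple bond?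

The setting, unless another is named: electronic energy, ωB97M-V/def2-TZVP//B3LYP-D3(BJ)/def2-SVP, the gas phase, with a barrier measured from the separated molecules. The calculation lines the four members up in rising order of the barrier in electronic energy above the separated molecules at ωB97M-V/def2-TZVP//B3LYP-D3(BJ)/def2-SVP in the gas phase: the trifluoromethyl member, -3.4 kcal/mol; the methylthio member, -0.4 kcal/mol; the hydroxymethyl member, 1.9 kcal/mol; the methoxy member, 3.1 kcal/mol. The spread across the alkynes comes to a range of 6.5 kcal/mol between the lowest and the highest value of the barrier in electronic energy above the separated molecules at ωB97M-V/def2-TZVP//B3LYP-D3(BJ)/def2-SVP in the gas phase in the series.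

Does the reaction energy go along with the barrier here? In rising order of the reaction energy in electronic energy between the separate, relaxed molecules of the two sides at ωB97M-V/def2-TZVP//B3LYP-D3(BJ)/def2-SVP in the gas phase: the methoxy member, -92.0 kcal/mol; the trifluoromethyl member, -89.5 kcal/mol; the methylthio member, -85.4 kcal/mol, and the hydroxymethyl member, -85.1 kcal/mol, about the same. Among the four members, in three of the five pairs that differ in both, the lower barrier in electronic energy above the separated molecules at ωB97M-V/def2-TZVP//B3LYP-D3(BJ)/def2-SVP in the gas phase goes with the higher reaction energy between the separate, relaxed molecules of the two sides, in the other two with the lower: the two do not go one way together; in one further pair the barrier differs though the reaction energy does not.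

Now to the reacting atoms at the transition state. By bond order is meant the Wiberg bond order in the IAO basis, by charge the IAO charge, at B3LYP-D3(BJ)/def2-SVP. How far has the reaction got? The transition state is early in all four members. Which of the two new bonds has come further in each member? C4-C7 at the transition state of the methoxy member, 2.37 Å, is shorter than C2-C9, 2.71 Å, while C4-C7 at the transition state of the methylthio member, 2.57 Å, is longer than C2-C9, 2.43 Å. C2-C9 and C4-C7 are about equally far along at the transition state of the trifluoromethyl member, with C4-C7 at 2.54 Å at the transition state of the trifluoromethyl member. C2-C9 and C4-C7 are about equally far along at the transition state of the hydroxymethyl member, with C4-C7 at 2.49 Å at the transition state of the hydroxymethyl member.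

Does the distance at the bond to C9 go along with the barrier? In rising order of the length of C2-C9 at the transition state: the methylthio member, 2.43 Å, and the hydroxymethyl member, 2.45 Å, about the same; the trifluoromethyl member, 2.58 Å; the methoxy member, 2.71 Å. Among the four members, in three of the five pairs that differ in both, the lower barrier in electronic energy above the separated molecules at ωB97M-V/def2-TZVP//B3LYP-D3(BJ)/def2-SVP in the gas phase goes with the shorter C2-C9 distance at the transition state, in the other two with the longer: the two do not go one way together; in one further pair the barrier differs though that distance does not.

Next come the charges, starting on the nitrogen side. Take C2: the calculation has C2 with a charge of -0.34 e at the transition state of the trifluoromethyl member, next to C2 with a charge of -0.33 e at the transition state of the methoxy member. Along the old triple bond, C9 is the carbon with the methyl group. In rising order of the charge on C9 at the transition state: the methoxy member, -0.18 e; the methylthio member, -0.10 e, and the hydroxymethyl member, -0.08 e, about the same; the trifluoromethyl member, -0.01 e. C7 is the carbon with the group that varies. In rising order of the charge on C7 at the transition state: the methylthio member, -0.29 e; the trifluoromethyl member, -0.18 e; the hydroxymethyl member, -0.13 e; the methoxy member, 0.07 e. Among the four members, in five of the six pairs that differ in both, the lower barrier in electronic energy above the separated molecules at ωB97M-V/def2-TZVP//B3LYP-D3(BJ)/def2-SVP in the gas phase goes with the more negative charge on C7 at the transition state, in the other one with the more positive.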